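`COC(=O)C[N+:3](=[CH2:2])[O-:7].NC(=O)[CH:4]=[CH2:9]`

C2-C4 and O7-C9 have to be made in `COC(=O)C[N+:3](=[CH2:2])[O-:7].NC(=O)[CH:4]=[CH2:9]>>COC(=O)C[N:3]1[CH2:2][C@H:4](C(N)=O)[CH2:9][O:7]1`, but what else changes along the way, and how high is the barrier of this step?

As drawn, from left to right, this step is a 1,3-dipolar cycloaddition of a nitrone to an alkene. Two bonds form, C2-C4 and O7-C9, and no bond drawn in the reactants is lost. Start with the two molecules. The nitrone `COC(=O)C[N+:3](=[CH2:2])[O-:7]` brings the chain C2, N3, O7. C2 is a methylene end, doubly bonded to N3. N3 carries a formal positive charge and also bears a methylene group that leads on to a methyl ester. O7 is bonded to N3 alone and carries a formal negative charge. The alkene `NC(=O)[CH:4]=[CH2:9]` brings C4 and C9. C4 bears one hydrogen and a primary amide group, and C9 is a methylene end. The new bonds join the ends of these two units: C2 meets C4, the carbon with the amide group, and O7 meets C9, the methylene end. In the same step C2-N3 drops to a single bond and C4-C9 drops to a single bond. N3-O7 is drawn as a single bond on both sides. What is new in the product is a ring of five atoms, N3, C2, C4, C9 and O7, with no formal charges; C4 is now a stereocentre, drawn with one configuration. At the saddle point the reacting atoms form a ring of five atoms, and the shape is endo, with the amide carbonyl group s-cis to the reacting C4-C9 double bond.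

Geometries from B3LYP-D3(BJ)/def2-SVP; on them electronic energies in the gas phase, barriers from the complex of the two partners. The two molecules first bind to a complex that lies 12.8 kcal/mol below them at B3LYP-D3(BJ)/def2-SVP; the saddle point lies above that complex and 1.9 kcal/mol below the separated molecules: hence the barriers here count from the complex. The depth of the complex is no sharp number here: in a double-zeta basis close partners borrow each other's basis functions, and that lowers both the complex and the transition state by a few kcal/mol against the separated molecules. +1.9 kcal/mol: by so much this step's barrier moves from B3LYP-D3(BJ)/def2-SVP, 10.9 kcal/mol, to ωB97M-V/def2-TZVP, 12.8 kcal/mol. For that change the class's median is +2.8 kcal/mol over 386 steps computed alike; eight of ten lie between +1.4 kcal/mol and +4.1 kcal/mol; this step lies inside that span. For a next step of this class computed alike: add the class's median to the barrier at B3LYP-D3(BJ)/def2-SVP and allow for 1.4 kcal/mol: in eight of ten or more of these steps the sum lay that near the barrier at ωB97M-V/def2-TZVP. For this step the sum is 13.7 kcal/mol and the barrier at ωB97M-V/def2-TZVP 12.8 kcal/mol: 0.9 kcal/mol apart, within the allowance; with nothing added the two barriers lie 1.9 kcal/mol apart; this step is itself among the 386 steps counted.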